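Our forecaster saw only the structures, `CCS/[CH:2]=[CH:7]/[CH:8]=[CH2:3].FC(F)[CH:5]=[O:1]>>CCS[C@@H:2]1[CH:7]=[CH:8][CH2:3][O:1][C@H:5]1C(F)F`, and its first thought went to the sulfur on C2.

As drawn, from left to right, this step is a hetero-Diels-Alder reaction of a diene with a heterodienophile.

Partner A is `[CH2:3]=[CH:8]/[CH:7]=[CH:2]/SCC`, which bears C2, C3, C7 and C8, and partner B is `[O:1]=[CH:5]C(F)F`, which bears O1 and C5.

Let us read the drawing together. C2 carries the ethylthio group at one end of the diene, C3 is the methylene end at the other, and C5 is the carbonyl carbon, joined to the difluoromethyl group. Two bonds form, C2-C5 and C3-O1, and a six-membered ring closes. C7-C8 rises to a double bond, while C2-C7, C8-C3 and C5-O1 each drop to a single bond.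

The forecaster reasoned that the sulfur lone pair would raise the diene's frontier orbital and put density on the diene termini. The forecaster reasoned that the two fluorines would pull density out of the carbonyl and make C5 strongly electrophilic. It concluded that the addition would run with normal electron demand and a marked polar character. From the structures the forecaster expected C2-C5 to be well advanced at the transition state because it links the donor-bearing carbon to the electrophilic carbon, mistaking C2 for the nucleophilic end, which in this diene is the far terminus, C3. The forecaster argued that the carbonyl oxygen would be no electrophile. The forecaster reasoned that C3-O1 would close only once charge had built up at C3 and would stay much longer at the transition state. The forecaster judged that the donor and the activated carbonyl together would lower the cost of the climb. With one bond advanced and the other hardly formed, the transition state should sit overall near the middle of the path.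

Now we turn to the calculation. We keep one convention for all that comes: unless the sentence names something else, read every energy as electronic energy at ωB97M-V/def2-TZVP on geometries from B3LYP-D3(BJ)/def2-SVP in the gas phase and every barrier as measured from the separated molecules.

Let us take the saddle point apart into its two distorted partners. The 24.9 kcal/mol of electronic energy to distort partner A, the 15.2 kcal/mol of electronic energy to distort partner B and the electronic interaction energy of -25.5 kcal/mol between them add up to the barrier of 14.6 kcal/mol in electronic energy above the separated molecules at B3LYP-D3(BJ)/def2-SVP in the gas phase.

Which partner pays more for the distortion? The electronic distortion energy of partner B at B3LYP-D3(BJ)/def2-SVP in the gas phase, 15.2 kcal/mol, is smaller than that of partner A, 24.9 kcal/mol.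

Next come the frontier orbitals, where partner A has the HOMO of partner A at -5.6 eV at B3LYP-D3(BJ)/def2-SVP and partner B has the LUMO of partner B at -1.9 eV at B3LYP-D3(BJ)/def2-SVP. Which pairing of orbitals stands closer? The gap from the HOMO of partner A to the LUMO of partner B at B3LYP-D3(BJ)/def2-SVP, 3.7 eV, is smaller than the gap from the HOMO of partner B to the LUMO of partner A at B3LYP-D3(BJ)/def2-SVP, 6.9 eV.

How high is the climb on our reference footing? The calculation gives a 22.9 kcal/mol barrier in electronic energy above the separated molecules at ωB97M-V/def2-TZVP//B3LYP-D3(BJ)/def2-SVP in the gas phase. The blind forecast of 21.0 kcal/mol for the barrier in electronic energy above the separated molecules at ωB97M-V/def2-TZVP//B3LYP-D3(BJ)/def2-SVP in the gas phase proved 1.9 kcal/mol too low, which counts as a hit.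

The closed ring comes with a reaction energy that comes to -30.5 kcal/mol in electronic energy between the separate, relaxed molecules of the two sides at ωB97M-V/def2-TZVP//B3LYP-D3(BJ)/def2-SVP in the gas phase.

Back at the saddle point, we look at the carbon-carbon contact, and the optimised structure has a C2-C5 distance of 2.15 Å at the transition state. The forecast of 2.08 Å for C2-C5 proved 0.07 Å too short, which counts as a hit.

On the oxygen side we find a C3-O1 distance of 1.97 Å. The forecast of 2.50 Å for C3-O1 proved 0.53 Å too long.

For comparison, the finished ring has a C2-C5 distance of 1.54 Å at the product end of the path and a C3-O1 distance of 1.42 Å.

How far have the bonds come on the way there? The charges are IAO charges and the bond orders are of Wiberg's kind, in the IAO basis, at B3LYP-D3(BJ)/def2-SVP.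

Along the diene chain we read a C2-C7 bond order of 1.38 at the transition state, a C7-C8 bond order of 1.44 and a C8-C3 bond order of 1.43. The carbonyl stands at a C5-O1 bond order of 1.44. The new contacts show a C2-C5 bond order of 0.41 and a C3-O1 bond order of 0.39.

Along the path the bonds change in one stage.

C2-C5 has covered 42% of the way to its product bond order at the transition state, and C3-O1 has covered 41% of the way to its product bond order.

On average the two forming bonds stand at 41% of their change in bond order.

The blind forecast that the transition state would be central holds: the transition state is central.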